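`Clc1ccccc1[N:9]=[N+:6]=[N-:4].C[C:7]#[CH:8]`

Same in both reactions: the alkyne `[CH:8]#[C:7]C`, with a methyl group on C7 and a hydrogen on C8, and the three-nitrogen azide chain N9, N6, N4, with an aryl ring bonded to N9. Here is the 2-chlorophenyl case as drawn: `Clc1ccccc1[N:9]=[N+:6]=[N-:4].C[C:7]#[CH:8]>>C[c:7]1[n:9](-c2ccccc2Cl)[n:6][n:4][cH:8]1`. Two bonds form, N9-C7 and N4-C8, and a five-membered ring closes, with the methyl-bearing C7 bonded to the aryl-bearing N9.

The one change is the group on N9. The partner in the other reaction is `[N-:4]=[N+:6]=[N:9]c1ccc(F)cc1`. N9 is a reacting atom, one that takes on a new bond, so the varied group sits directly on it. The halogens themselves sit further off, out on the ring: chlorine on the ring carbon next to the one bonded to N9, fluorine on the ring carbon opposite it.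

Open questions: how high is the barrier in each reaction? What does the swap do to the bond at N9, and what does it do to the bond at the other end of the azide? Where does each reaction end up?

Energies now: energies are given in electronic energy at ωB97M-V/def2-TZVP//B3LYP-D3(BJ)/def2-SVP in the gas phase and a barrier is counted from the separated molecules, unless something else is named. From the 4-fluorophenyl member to the 2-chlorophenyl member the barrier in electronic energy above the separated molecules at ωB97M-V/def2-TZVP//B3LYP-D3(BJ)/def2-SVP in the gas phase goes down by 1.9 kcal/mol, from 20.3 kcal/mol to 18.4 kcal/mol.

Next, the transition states, and a note for later: bond orders are Wiberg bond orders in the IAO basis, at B3LYP-D3(BJ)/def2-SVP. The bond to look at to begin with is N9-C7, on the atom that carries the change, and then N4-C8. N9-C7 at the transition state of the 4-fluorophenyl member, 2.29 Å, is longer than N4-C8, 2.08 Å. Turning to the chlorine case, N4-C8 at the transition state of the 2-chlorophenyl member, 2.08 Å, is shorter than N9-C7, 2.26 Å. Setting the two members next to each other, the two members are about the same in the N9-C7 distance, the N4-C8 distance, the share of its change in bond order that N9-C7 has made and the share of its change in bond order that N4-C8 has made, all at the transition state. On the position along the path, the transition state is early in both members.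

Where does each step end? The reaction energy in electronic energy between the separate, relaxed molecules of the two sides at ωB97M-V/def2-TZVP//B3LYP-D3(BJ)/def2-SVP in the gas phase for the 4-fluorophenyl member, -70.7 kcal/mol, is higher than that for the 2-chlorophenyl member, -73.0 kcal/mol.

Last check, to see how the barriers look with the method used for the geometries: the 4-fluorophenyl case has a barrier for the 4-fluorophenyl member of 14.3 kcal/mol in electronic energy above the separated molecules at B3LYP-D3(BJ)/def2-SVP in the gas phase. The 2-chlorophenyl case comes to a barrier for the 2-chlorophenyl member of 13.3 kcal/mol in electronic energy above the separated molecules at B3LYP-D3(BJ)/def2-SVP in the gas phase.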